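Follow the step below from reactant to product, and state where its transition state lies and how high its barrier is.

The reaction as drawn is `C[C:9](/[CH:3]=[C:2](/C=O)[CH:5]=[CH2:7])=[C:4]=O>>C[C:9]1=[CH:3][C:2](C=O)=[CH:5][CH2:7][C:4]1=O`. Start with the two atoms that meet. C4 is the central carbon of the ketene group: it carries the oxygen atom by a double bond and is double-bonded on its other side to C9. C9 bears a methyl group and links the ketene group to C3, a carbon with one hydrogen. C3 is double-bonded to C2, and C2 bears the formyl group. From C2 a single bond runs to C5, and C5 is double-bonded to C7, the methylene end of the vinyl group. So the chain C4, C9, C3, C2, C5, C7 carries the ketene carbon at one end and the methylene carbon at the other.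

The ring in the drawn product has six atoms. In it the methyl group stays on C9, the formyl group stays on C2, and the oxygen stays on C4 as a ketone. As drawn, C4-C7 forms. C4-C9, C3-C2 and C5-C7 each drop to a single bond, while C9-C3 and C2-C5 each rise to a double bond.

The step drawn here, read from left to right, is a six-electron ring closure of a dienylketene to a cyclohexa-2,4-dienone. Barriers are counted from the minimum at the reactant end of the path; unless something else is named they are given in electronic energy, in the gas phase, at B3LYP-D3(BJ)/def2-SVP. Bond orders are Wiberg bond orders in the IAO basis. Along the path the bonds change in one stage.

The bond to follow along the path is C4-C7. Where does the transition state lie? The transition state lies at 35% of the stretch of the path in which the bonds change. The atoms to look at there are C4 and C7, the two ends of the chain. 35% into the stretch of the path in which the bonds change, the electronic energy at B3LYP-D3(BJ)/def2-SVP in the gas phase stands at 5.2 kcal/mol above the minimum at the reactant end of the path; C4-C7 is 2.29 Å long (bond order 0.24).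

How high is the barrier to forming C4-C7? The calculation finds a 5.2 kcal/mol barrier in electronic energy above the minimum at the reactant end of the path at B3LYP-D3(BJ)/def2-SVP in the gas phase. Beside it stands an 8.1 kcal/mol barrier in electronic energy above the minimum at the reactant end of the path at ωB97M-V/def2-TZVP//B3LYP-D3(BJ)/def2-SVP in the gas phase.

How far has the bond change come at the transition state? Judged by how far the bond change has come at the transition state, 23% (under 40% early, over 60% late), the transition state is early; the per cent of the stretch says where it lies on the way, which is another measure.

At what place on the stretch does C4-C7 reach the middle of its change? C4-C7 is half changed at 54% of the stretch of the path in which the bonds change.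

The same bond, C4-C7, is the one to read at the next point. 73% into the stretch of the path in which the bonds change, the electronic energy at B3LYP-D3(BJ)/def2-SVP in the gas phase stands at 9.4 kcal/mol below the minimum at the reactant end of the path; C4-C7 is 1.87 Å long (bond order 0.74). The point at 73% of that stretch is not the path's end: its energy stands 23.7 kcal/mol above the minimum at the product end of the path. The calculation gives a reaction energy of -33.1 kcal/mol in electronic energy between the minima at the two ends of the path at B3LYP-D3(BJ)/def2-SVP in the gas phase.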